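How high is the barrier when one aromatic ring turns past another? The drawing `N#Cc1cc(S(=O)(=O)Nc2ncns2)ccc1O[c:2]1ccc(Cl)[cH:4][c:1]1-[c:7]1[cH:5]ccn[c:6]1[CH3:3]` is case A, and `C[n:13]1c(NC(=O)c2ccc(F)cc2)n[cH:12][c:16]1-[c:14]1[cH:10]ccc[c:15]1[CH3:11]` is case B. In each the step is a rotation about the bond between two aromatic rings, by way of the flat form. Alike in both drawings is the layout at the axis: each end is a ring carbon flanked by ring atoms, and a methyl-bearing carbon stands on one side. OrbMol v2, a neural network potential, gave the structures and energies. What differs is the pair of rings: a pyridine ring meets a benzene ring at C7-C1 in case A, whereas a benzene ring meets an imidazole ring at C14-C16 in case B. In the pyridine ring of case A, the ring nitrogen is bonded to C6, and the benzene ring carries a chlorine atom. Next to the axis of case A, C6 bears a methyl group, C5 bears a hydrogen, C2 bears an ether oxygen and C4 bears a hydrogen. At the transition state C6 of case A faces C4 and C5 faces C2. The twist of one ring against the other of case A moves from about 70° through 1° at the transition state to about 60°. At the transition state, where C6 of case A meets C4, H3···H4 is down to 1.91 Å. In case B, C16 is bonded to both N13 and C12, and one flank of the axis is therefore a ring nitrogen. Around C14-C16 of case B, C15 bears a methyl group, C10 bears a hydrogen, N13 bears a methyl group and C12 bears a hydrogen. In the flat form of case B C15 lines up with C12, and C10 with N13. The twist of one ring against the other of case B goes from about 70° in the first minimum to 6° at the transition state and to about 55° in the second minimum. Where C15 of case B passes C12, H11···H12 closes to 2.03 Å at the transition state. The measure is electronic energy in the gas phase, the zero the first minimum. Turning the axis costs a climb of 14.2 kcal/mol to the saddle point for case A. Each barrier comes from one starting conformer only. The second minimum of case A sits 1.2 kcal/mol above the first. The same motion requires a barrier of 8.6 kcal/mol for case B. The two minima of case B lie 0.6 kcal/mol apart, too little to call one the lower. The barrier of case A is 5.6 kcal/mol higher than that of case B. The drawings also carry different remote groups: the ether oxygen of case A leads to a further benzene ring with a nitrile and a sulfonamide joined to a thiadiazole, and the imidazole ring of case B bears a fluorobenzoyl amide. These are different molecules, so a gap in barrier need not come from the axis alone. Each path keeps every bond of the drawing intact and alters the angle about the axis. In each molecule one way over the top was computed, and more may exist. The energies above belong to those computed paths. The potential mimics ωB97M-V/def2-TZVPD.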